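`C/[CH:3]=[N:9]/[C:6](C)=[CH:5]/C`

Both reactants carry the same four-atom chain, C3, N9, C6 and C5, drawn with a double bond between C3 and N9 and another between C6 and C5. In `C/[CH:3]=[N:9]/[C:6](C)=[CH:5]/C` the chain atom C5 bears a methyl group and a hydrogen; in `C[C:6](/[N:9]=[CH:3]/C)=[C:5](\C)O` the hydrogen is replaced by a hydroxy group, and nothing else is changed. C3 carries a methyl group and a hydrogen in both reactants, and C6 a methyl group. The varied position sits directly on an atom that gains a bond. C3-C5 forms, and a ring of four atoms is drawn in each product, `C[C:6]1=[N:9][CH:3](C)[CH:5]1C` and `C[C:6]1=[N:9][CH:3](C)[C:5]1(C)O`. In the drawn structures C6-C5 drops to a single bond, C6-N9 rises to a double bond, and C3-N9 drops to a single bond.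

From the structures alone, the forecaster reasoned that the lone pairs of the hydroxy oxygen would delocalise into the double bond at C5 and on toward the imine in the open reactant. It reasoned that this stabilisation would be given up once C5 becomes tetrahedral, so that the hydroxy reactant should lie low against its transition state. The forecaster thought that a polar attack of C5 on C3 could help the closure, but it expected this help to fall short of what is given up. It also argued that a C5 with methyl and hydroxy groups would have to push its groups past the methyl group on C3 as the chain ends meet. The forecaster expected the hydrogen member to have the lower barrier.

For what follows, energies are given in electronic energy at B3LYP-D3/TZVP in the gas phase, unless something else is named, and a barrier is counted from the reactant as the data set optimised it on its own. The energies are the RGD1 data set's own, at B3LYP-D3/TZVP; the set assigned each saddle point to its reaction with a trained classifier and reports no path followed from any of them at a DFT level; bond orders and charges are ours, at B3LYP-D3(BJ)/def2-SVP on the data set's geometries. On which member lies below the other: the blind forecast that the hydrogen member would have the lower barrier holds: the barrier in electronic energy at B3LYP-D3/TZVP in the gas phase (above the reactant as the data set optimised it on its own) for the hydrogen member, 36.8 kcal/mol, is lower than that for the hydroxy member, 42.0 kcal/mol. Between the two members, the barrier in electronic energy at B3LYP-D3/TZVP in the gas phase (above the reactant as the data set optimised it on its own) of the hydroxy member lies 5.2 kcal/mol above that of the hydrogen member. As to the size of that gap, the blind forecast of 3.0 kcal/mol for the gap by which the hydrogen member would lie below the other, both barriers taken in electronic energy at B3LYP-D3/TZVP in the gas phase (above the reactant as the data set optimised it on its own), came out 2.2 kcal/mol too small.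

The two transition states can now be set side by side; in each the reacting atoms form a ring of four atoms. The forming bond comes up at once, with the varied group on one of its atoms: C5-C3 at the transition state of the hydroxy member, 2.17 Å, is longer than C3-C5 at the transition state of the hydrogen member, 2.12 Å. On the position of the saddle point, the transition state is central in both members. For the two sides of the step, the reaction energy in electronic energy at B3LYP-D3/TZVP in the gas phase (between the molecules of the two sides, each as the data set optimised it on its own) for the hydrogen member, 5.8 kcal/mol, and that for the hydroxy member, 5.0 kcal/mol, are about the same.

The charges on the two atoms that join remain, and here by bond order is meant the Wiberg bond order in the IAO basis, by charge the IAO charge, at B3LYP-D3(BJ)/def2-SVP on the data set's geometries. At the carbon that bears the varied group, the charge on C5 at the transition state of the hydroxy member, 0.16 e, is more positive than that at the transition state of the hydrogen member, -0.20 e. At its partner across the new bond, the calculation finds that the charge on C3 at the transition state of the hydrogen member, 0.04 e, is more positive than that at the transition state of the hydroxy member, 0.00 e. Which charge on C3 goes with which barrier in this pair? In this pair the lower barrier in electronic energy at B3LYP-D3/TZVP in the gas phase goes with the more positive charge on C3 at the transition state.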